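`[CH2:7]=[NH+:4][CH2-:9].C[C:5](C)=[CH:3]OC(F)(F)F>>C[C:5]1(C)[CH2:7][NH:4][CH2:9][C@H:3]1OC(F)(F)F`

`[CH2:7]=[NH+:4][CH2-:9].C[C:5](C)=[CH:3]C(F)(F)F>>C[C:5]1(C)[CH2:7][NH:4][CH2:9][C@@H:3]1C(F)(F)F`

One class holds both reactions shown: taken from left to right as drawn, either one is a 1,3-dipolar cycloaddition of an azomethine ylide to an alkene.

A single group separates the trifluoromethoxy member from the trifluoromethyl member: the substituent on C3 of the alkene, which is trifluoromethoxy in the one and trifluoromethyl in the other. On the left-hand side of each reaction stand two molecules. One is the azomethine ylide, with a double bond C7-N4, a positive formal charge on N4 and a negative formal charge on C9. The other is the alkene, whose double bond C5-C3 joins a carbon bearing two methyl groups to a carbon bearing one hydrogen and the varied group. On the right-hand side of each stands one molecule, a saturated five-membered ring of C5, C7, N4, C9 and C3, without formal charges. Two bonds form, in both reactions alike: C7-C5 and C9-C3. C7-N4 drops to a single bond; C5-C3 drops to a single bond. On both sides of each reaction the varied group is bonded directly to C3, an atom whose bonds change: in the trifluoromethoxy member through its oxygen atom, in the trifluoromethyl member through its carbon atom. On the right-hand side C3 is a ring atom between C5 and C9.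

Either member's reaction energy is a difference between the separate, relaxed molecules of the two sides: right-hand side less left-hand side; the four reaction energies are electronic energies, computed at B3LYP-D3(BJ)/def2-SVP; two reaction energies within 1.0 kcal/mol of each other are too close to call; otherwise the more negative one is named as the lower; the same structures, those optimised in the gas phase, are used in both media.

The reaction energies in the gas phase are -64.9 kcal/mol (the trifluoromethoxy member) and -66.6 kcal/mol (the trifluoromethyl member); the trifluoromethyl member's reaction energy is the lower of the two, by 1.7 kcal/mol.

For the reaction energy in a conductor-like polarizable continuum model of acetonitrile the calculation returns -63.3 kcal/mol for the trifluoromethoxy member and -63.3 kcal/mol for the trifluoromethyl member: to the tenth the two values agree, too close to call.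

The difference, the trifluoromethyl member's reaction energy less the trifluoromethoxy member's, is what a formal exchange would cost or give: the trifluoromethyl member's reaction forwards together with the trifluoromethoxy member's backwards.

On going from the gas phase to the conductor-like model of acetonitrile the reaction energy of the trifluoromethoxy member shifts by +1.6 kcal/mol, the one of the trifluoromethyl member by +3.3 kcal/mol; the difference between the two changes by 1.7 kcal/mol, from -1.7 kcal/mol to 0.0 kcal/mol.

For 381 pairs from 354 reactions of the class, a reaction energy shifts by 4.3 kcal/mol in the median, a difference by 0.5 kcal/mol (sizes only); eight in ten differences change by 1.0 kcal/mol at most; a lower member is named in the gas phase in 298 pairs; in the conductor-like model of acetonitrile that member stays lower in 280, gives way in none, and the call is too close in 18; this pair was itself counted.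

On a further pair from this class, no correction is applied: the difference in the gas phase is taken over in the conductor-like model of acetonitrile, and eight times out of ten that misses by 1.0 kcal/mol or less; the lower member stays the lower in 280 of 298 pairs that can be ranked; one reaction energy alone shifts by 4.3 kcal/mol in the median, at least double the 0.5 kcal/mol of a difference; the accuracy of the continuum model is not what these counts test.

This pair's own difference changes by 1.7 kcal/mol between the two settings, outside the rule's 1.0 kcal/mol; the ranking that can be given in the gas phase, with the trifluoromethyl member lower, is too close to call in the conductor-like model of acetonitrile.

How often such an estimate holds was counted on some computed cases of the class; for further cases it may hold less often.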